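How close can someone come to this step's barrier and transition state from the drawn structures alone?

Let us begin with what the forecaster had in hand. It had the structures, the bonds that change, the level, the medium and what was asked. The numbers of the calculation stayed out of its sight. Its starting point was the reaction as drawn, `C[B:9](C)[CH2:6]/[CH:7]=[CH:5]/Oc1ccccc1>>C[B:9](C)[C@H:5](Oc1ccccc1)[CH:7]=[CH2:6]`. As drawn, from left to right, this step is a 1,3-borotropic shift of an allylboron compound.

Read the two sides carefully before you go on. On the left, B9 carries two methyl groups and is bonded to C6, while C7 and C5 share the double bond and C5 bears the phenoxy group. On the right, B9 and the phenoxy group sit on the same carbon, C5, and the double bond lies between C6 and C7. B9-C5 forms and B9-C6 breaks. C6-C7 rises to a double bond and C7-C5 drops to a single bond.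

From these structures the forecaster pictured a four-centre transition state with boron bridging C6 and C5. It reasoned that the phenoxy oxygen would polarize the C7-C5 double bond and leave C7 as the electron-rich end. Boron arriving at C5 should then go against that polarity. The forecaster concluded that the barrier would sit somewhat above that of the same step without the phenoxy group.

Both partial boron-carbon bonds should be stretched beyond a normal single bond. The forecaster judged that the two distances would be similar but unequal. The forecaster expected B9-C6 to be the shorter of the two, since the forming bond would go to the oxygen-bearing carbon and boron would still be held largely by C6. It concluded that the saddle point would be central on the path.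

Now turn to the calculation, and take the height of the step, then the two distances, then how far each bond has come. Start with the kind of point that was located. The saddle point has a single imaginary frequency of 279i cm-1, and the path runs in one stage.

For the height we need a convention: barriers are counted from the reactant at its lowest located minimum; unless something else is named they are given in electronic energy, in the gas phase, at ωB97M-V/def2-TZVP//B3LYP-D3(BJ)/def2-SVP. On that count, the climb comes to a barrier of 14.3 kcal/mol in electronic energy above the reactant at its lowest located minimum at ωB97M-V/def2-TZVP//B3LYP-D3(BJ)/def2-SVP in the gas phase. The blind forecast of 14.0 kcal/mol for the barrier in electronic energy above the reactant at its lowest located minimum at ωB97M-V/def2-TZVP//B3LYP-D3(BJ)/def2-SVP in the gas phase came out 0.3 kcal/mol too low, which counts as a hit. For the step as a whole the calculation gives a reaction energy of 2.4 kcal/mol in electronic energy between the separate, relaxed molecules of the two sides at ωB97M-V/def2-TZVP//B3LYP-D3(BJ)/def2-SVP in the gas phase.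

Next come the two boron-carbon bonds, beginning with the one that breaks. The path opens with a B9-C6 distance of 1.58 Å at the reactant end of the path, and the saddle point has a B9-C6 distance of 1.90 Å at the transition state. The forecast of 2.05 Å for B9-C6 came out 0.15 Å too long, which counts as a hit.

Now take the bond that forms. The product end of the path has a B9-C5 distance of 1.60 Å at the product end of the path, and the saddle point has a B9-C5 distance of 1.77 Å at the transition state. For this distance, the forecast of 2.20 Å for B9-C5 came out 0.43 Å too long. Side by side, B9-C5 at the transition state, 1.77 Å, is shorter than B9-C6, 1.90 Å. The forecaster's guess that B9-C6 would be the shorter of the two does not hold.

Look also at the motion that carries the molecule over the saddle point. B9-C5 makes up 30% of the stretching of the two forming and breaking bonds in the imaginary mode, and B9-C6 makes up 70% of the stretching of the two forming and breaking bonds in the imaginary mode.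

Distances are one way to trace the change, and bond orders and charges are another. Bond orders are Wiberg bond orders in the IAO basis and charges are IAO charges, at B3LYP-D3(BJ)/def2-SVP. Boron and the carbon it leaves both carry charge. The path starts with 0.33 e on B9 at the reactant end of the path and reaches 0.17 e on B9 at the transition state. Its partner goes from -0.38 e on C6 at the reactant end of the path to -0.30 e on C6 at the transition state.

The saddle point itself has a bond order of 0.63 for B9-C5 and a bond order of 0.53 for B9-C6. Along the carbon chain it has a bond order of 1.34 for C6-C7 and a bond order of 1.19 for C7-C5. B9-C5 has covered 66% of the way to its product bond order, and B9-C6 has covered 48% of the way to its product bond order. At the transition state, B9-C5 is further along than B9-C6. On average the two forming and breaking bonds stand at 57% of their change in bond order at the transition state, and the calculation assigns a synchronicity of 0.84 at the transition state. The blind forecast that the transition state would be central holds: this is a central transition state.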